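The (methoxycarbonyl)methyl member is `COC(=O)CC[C@@H:3]([CH2:1]C)[O:4][C:5](SC)=[S:8]>>COC(=O)CC/[CH:3]=[CH:1]\C.CS[C:5](=[O:4])[SH:8]`, and the trifluoroacetyl member is `CS[C:5]([O:4][C@@H:3](CC(=O)C(F)(F)F)[CH2:1]C)=[S:8]>>C/[CH:1]=[CH:3]\CC(=O)C(F)(F)F.CS[C:5](=[O:4])[SH:8]`.

The pair shown is made of two reactions of a single class: each time, from left to right as drawn, a Chugaev elimination.

One group is swapped between the two: the (methoxycarbonyl)methyl group of the (methoxycarbonyl)methyl member stands as a trifluoroacetyl group in the trifluoroacetyl member. The rest of these notes covers both members at once. Left-hand side: one molecule. C3 carries O4 and is bonded to C1, and C1 carries a methyl group and H1. O4 links C3 to C5, and C5 has a double bond to S8 and a methylsulfanyl group. Right-hand side: two separate molecules. One is the carbon chain, now with C1 and C3 joined by a double bond. The other is the small sulfur compound built on C5, which holds O4, the methylsulfanyl group and S8, with the former H1 now on S8.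

New bond: H1-S8 forms. H1-C1 breaks, and C3-O4 breaks as well. C1-C3 rises to a double bond, O4-C5 rises to a double bond, and C5-S8 drops to a single bond.

Now the swapped group. It stands on none of the named atoms and next to none of them. On each side of each reaction, one methylene lies between it and C3.

In the solvent model no structure is relaxed again: reactants and products stand as optimised in the gas phase; neither the kind of energy nor the level changes: each number is an electronic reaction energy at B3LYP-D3(BJ)/def2-SVP; one definition serves both members: right-hand side less left-hand side, taken between the separate, relaxed molecules of the two sides; which member has the lower, that is the more negative, reaction energy is said only for differences above 1.0 kcal/mol.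

For the reaction energy in the gas phase the calculation returns 18.2 kcal/mol for the (methoxycarbonyl)methyl member and 17.2 kcal/mol for the trifluoroacetyl member; the two differ by 1.0 kcal/mol: too close to call.

In a conductor-like polarizable continuum model of acetonitrile, 17.3 kcal/mol is computed as the reaction energy of the (methoxycarbonyl)methyl member, 15.8 kcal/mol as that of the trifluoroacetyl member; the difference comes to 1.5 kcal/mol, and the lower value belongs to the trifluoroacetyl member.

Run the trifluoroacetyl member's reaction forwards and the (methoxycarbonyl)methyl member's backwards, on paper: the energy of that exchange is the trifluoroacetyl member's reaction energy less the (methoxycarbonyl)methyl member's.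

The shifts from the gas phase to the conductor-like model of acetonitrile are -0.9 kcal/mol (the (methoxycarbonyl)methyl member) and -1.4 kcal/mol (the trifluoroacetyl member): the difference goes from -1.0 kcal/mol to -1.5 kcal/mol, a change of 0.5 kcal/mol.

For this class the count runs over 124 pairs, which draw on 141 reactions: the median sizes are 1.2 kcal/mol for the shift of a reaction energy and 0.6 kcal/mol for the change of a difference; in eight pairs out of ten the change stays at 1.2 kcal/mol or less; 96 pairs can be ranked in the gas phase, and in the conductor-like model of acetonitrile the ranking is unchanged in 84, reversed in none and lost, as too close, in 12; this pair was itself counted for the class.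

If a further pair from the class is to be judged, take the difference in the conductor-like model of acetonitrile to be its value in the gas phase: within 1.2 kcal/mol of that value eight times out of ten; of the 96 ranked pairs the ranking survives in 84; one reaction energy alone shifts by 1.2 kcal/mol in the median, at least double the 0.6 kcal/mol of a difference; agreement between the two settings is counted; the accuracy of the continuum model is a separate matter.

In this pair the difference changes by 0.5 kcal/mol, within the rule's 1.2 kcal/mol; the call is too close in the gas phase; in the conductor-like model of acetonitrile the lower reaction energy belongs to the trifluoroacetyl member.

How often such an estimate holds was counted on some computed cases of the class; for further cases it may hold less often.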